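Start with what has to be made and broken in `F/[CH:8]=[CH:4]/[CH:3]=[CH2:1].N#C[C:6](C#N)=[CH2:5]>>N#C[C:6]1(C#N)[CH2:1][CH:3]=[CH:4][C@H:8](F)[CH2:5]1`. C1-C6 forms and C8-C5 forms: those are two new bonds. What about breaking? You will find no bond cut outright here. C1-C3 drops to a single bond, C4-C8 drops to a single bond, C6-C5 drops to a single bond, and C3-C4 rises to a double bond.

Which atom carries what? In `[CH2:1]=[CH:3]/[CH:4]=[CH:8]/F`, C1 is the methylene end and C8 carries the fluorine. In `[CH2:5]=[C:6](C#N)C#N`, C5 is the methylene end and C6 carries both cyano groups. Read the pairing off the labels: the methylene end C1 joins the carbon with the two cyano groups, and the fluorine-bearing C8 joins the methylene end C5. What ring do you get? Walk from C6 through C1, C3, C4, C8 and C5 and you are back at C6, so the product has a six-membered ring, with its double bond between C3 and C4. The fluorine stays on C8, and both cyano groups stay on C6.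

The step drawn here, read from left to right, is a Diels-Alder reaction.

Between the two sides lies a saddle point, where the reacting atoms form a ring of six atoms. Where was that structure found? The saddle point and the minima on both sides were optimised at B3LYP-D3(BJ)/def2-SVP, and every other level here is a single point on those structures. Now you have three questions. How high is the barrier at the geometry's own level? What is the reaction energy there? And how far do those numbers differ at other levels?

Unless something else is named, an energy here is an electronic energy at B3LYP-D3(BJ)/def2-SVP in the gas phase and a barrier is counted from the separated molecules. For the climb to the saddle point, the calculation gives a barrier of 8.6 kcal/mol at B3LYP-D3(BJ)/def2-SVP in the gas phase, in electronic energy, above the separated molecules. For the whole step, it finds a -42.6 kcal/mol reaction energy at B3LYP-D3(BJ)/def2-SVP in the gas phase, in electronic energy, between the separate, relaxed molecules of the two sides.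

Keep the structures and change the level, taking B3LYP/6-31G(d) next. On these structures you now have a barrier of 16.5 kcal/mol at B3LYP/6-31G(d)//B3LYP-D3(BJ)/def2-SVP in the gas phase, in electronic energy, above the separated molecules. The step as a whole comes out with a -34.8 kcal/mol reaction energy at B3LYP/6-31G(d)//B3LYP-D3(BJ)/def2-SVP in the gas phase, in electronic energy, between the separate, relaxed molecules of the two sides. How large is the shift? With B3LYP-D3(BJ)/def2-SVP as the reference, B3LYP/6-31G(d)//B3LYP-D3(BJ)/def2-SVP gives a barrier, counted from the separated molecules, that is 7.9 kcal/mol higher, in electronic energy in the gas phase.

Now take ωB97X-D/def2-SVP on the same structures. Here the climb comes out as a barrier of 12.4 kcal/mol at ωB97X-D/def2-SVP//B3LYP-D3(BJ)/def2-SVP in the gas phase, in electronic energy, above the separated molecules. For the whole step, this calculation yields a -50.5 kcal/mol reaction energy at ωB97X-D/def2-SVP//B3LYP-D3(BJ)/def2-SVP in the gas phase, in electronic energy, between the separate, relaxed molecules of the two sides. And the shift for this level? With B3LYP-D3(BJ)/def2-SVP as the reference, ωB97X-D/def2-SVP//B3LYP-D3(BJ)/def2-SVP gives a barrier, counted from the separated molecules, that is 3.8 kcal/mol higher, in electronic energy in the gas phase.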